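Question: what does the step `CC(=O)c1ccc([C@H:5]2[CH2:6][C:2](=O)[N:3]2C)cc1>>CC(=O)c1ccc([CH:5]=[CH2:6])cc1.C[N:3]=[C:2]=O` do to the bonds of its reactant, and which molecules stand on each side of it? C5 carries one hydrogen and a benzene ring, and that benzene ring bears an acetyl group para to C5. C6, the neighbour of C5, is a methylene carbon with two hydrogens. C2 is a carbonyl carbon bonded to C6 and to N3, and N3 carries a methyl group. C5 is the one stereocentre of the reactant, drawn with a defined configuration.

The step drawn here, read from left to right, is a [2+2] cycloreversion of a beta-lactam to an alkene and an isocyanate.

The left side is a single molecule, `CC(=O)c1ccc([C@H:5]2[CH2:6][C:2](=O)[N:3]2C)cc1`, which holds a four-membered ring of three carbons and one nitrogen, with the carbonyl oxygen outside that ring. The right side is two molecules, and every atom of the reactant is found in one of them. Two ring bonds break: C6-C2 and C5-N3. These two bonds share no atom and lie on opposite edges of the ring. One product, `[CH2:6]=[CH:5]c1ccc(C(C)=O)cc1`, is an aryl alkene that holds C5 and C6. In it, C6-C5 rises to a double bond, C6 is the methylene end, and C5, with three partners, is a stereocentre no longer. The other product, `C[N:3]=[C:2]=O`, is methyl isocyanate, which holds N3 and C2. In it, N3-C2 rises to a double bond, and C2 stands between N3 and its oxygen with a double bond to each.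

The energies are electronic, in the gas phase; one set of geometries, optimised at B3LYP-D3(BJ)/def2-SVP, serves both levels; reaction energies are differences between the separate, relaxed molecules of the two sides. This step's reaction energy is 17.4 kcal/mol at B3LYP-D3(BJ)/def2-SVP and 11.0 kcal/mol at B3LYP-D3(BJ)/def2-TZVP, a shift of -6.4 kcal/mol. Among the 46 steps counted for this class, the same change of level shifts the reaction energy by -6.6 kcal/mol in the median, by -7.4 kcal/mol to -6.4 kcal/mol in eight of ten; this step is among those counted and lies at the upper end of that span. For a further step in this class, its reaction energy at B3LYP-D3(BJ)/def2-SVP less 6.6 kcal/mol stands for the one at B3LYP-D3(BJ)/def2-TZVP, with a margin of 0.8 kcal/mol, as far as that span reaches from the median; what the margin covers is the shift's spread among the counted steps, not the error of either level. On this step: 17.4 kcal/mol less 6.6 kcal/mol gives 10.8 kcal/mol, where B3LYP-D3(BJ)/def2-TZVP gives 11.0 kcal/mol; the difference, 0.2 kcal/mol, is inside the margin.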